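How high is the barrier when an amino nitrogen attacks the alkyne that gold holds? We put the step on the board and read the structures before we touch any energy.

`[Au+:5]<-1(<-[C:3](c2cc(-c3[nH]c(c(c3)-c3ccncc3)-c3ccccc3)ccc2[NH2:1])#[C:2]1C)<-[P:4](c1ccccc1)(c1ccccc1)c1ccccc1>>[Au:5](<-[P:4](c1ccccc1)(c1ccccc1)c1ccccc1)[C:3]1c2cc(ccc2[NH2+:1][C:2]=1C)-c1[nH]c(c(-c2ccncc2)c1)-c1ccccc1`

The step is the attack of an ortho heteroatom on an aryl alkyne bound to gold. We begin at the metal and work outward along the ligands. At the start Au5 bears triphenylphosphine, and the same gold sits side-on on the alkyne carbons C3 and C2. Behind the coordinates and energies stands OrbMol v2 (a neural network potential). C3 carries a benzene ring, and C2 carries a methyl group. N1 is an amino nitrogen on the ring carbon next to the one holding C3. The same benzene ring also carries a pyrrole, which bears a pyridine ring and a phenyl ring.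

By the drawing, C2-N1 forms while Au5-C2 breaks. The ring that forms has five members: N1, C2, C3 and the benzene carbons between them. At the end, gold sits on C3 and P4, while N1 keeps both hydrogens and shows the positive sign. The system holds one positive charge, and no counterion was included. Our sketch now sits at the board with its ends fixed. This is a single step of the cycle, from a complex treated as already formed.

The drawing leaves the shape open. How far has N1 travelled at the top of the barrier, and how much of its hold on C2 has gold given up? C2-N1 passes from 2.33 Å at the top of the barrier to 1.53 Å in the final form. Au5-C2 stands at 2.84 Å at the top of the barrier, against 2.29 Å in the starting form and 3.15 Å in the final form. Does gold tighten on C3 meanwhile, and what happens to the alkyne link itself? At the top of the barrier Au5-C3 reads 2.11 Å; it is 2.27 Å in the starting form and 2.07 Å in the final form. C3-C2 reads 1.26 Å at the top of the barrier, against 1.23 Å in the starting form and 1.33 Å in the final form. How do the angles around the metal and C3 move? In the starting form the angle Au5-C3-C2 is 75°, at the top of the barrier 112°, in the final form 134°. The angle P4-Au5-C3 is 168° both at the top of the barrier and in the final form.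

Now we turn to the energies. OrbMol v2 was fitted to ωB97M-V/def2-TZVPD, and a small network taught at that level on like steps corrected its electronic energies. Zero-point energy is left out of the electronic energies. The scale is gas-phase electronic energy, from the starting form, unless noted. We write down a 13.2 kcal/mol barrier in electronic energy. The barrier rests on one starting conformer. The second minimum sits 6.2 kcal/mol below the first in electronic energy. Beside it we note a return barrier of 19.4 kcal/mol in electronic energy. The thermal terms were taken from the uncorrected potential. The last column of the board gets 13.6 kcal/mol as the free energy of activation at 298 K and one atmosphere (low modes treated after Grimme). In free energy at 298 K, end minus start is -1.8 kcal/mol.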